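What number should I quote as the barrier of this step?

Start with the drawing: `CC[O-:9].C[S@+:3](CC1CC1)[CH3:7]>>CC[O:9][CH3:7].C[S:3]CC1CC1`. O9 carries the negative charge and an ethyl group. S3 carries the positive charge and three groups: the methyl group that holds C7, a second methyl group and a cyclopropylmethyl group. The cyclopropylmethyl group contains a three-membered ring. C7 is bound to S3 and to three hydrogens, and to no other carbon. The drawing asks for two changes: O9-C7 forms, and C7-S3 breaks. Two neutral molecules stand on the right, the ether `CCOC` and the sulfide `CSCC1CC1`.

As drawn, from left to right, this step is a bimolecular nucleophilic substitution at an onium salt by an anion.

Before any number, look at what the structures alone suggested to a forecaster. The forecaster reasoned that a small, strongly basic alkoxide should be a strong nucleophile. It expected the neutral sulfide to be an excellent leaving group. It reasoned that an unbranched methyl carbon should be the ideal place for the attack. The attraction between anion and cation should help the approach too. The forecaster concluded that this should be among the easiest substitutions.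

For the overall energy, the forecaster reasoned that the charges should cancel in two neutral closed-shell products. It expected the polar continuum to stabilise each ion separately, which would soften the release. It still expected a strongly exothermic reaction, and it argued that the new carbon-oxygen bond should outweigh the lost carbon-sulfur bond.

Now to the calculation. The setting, unless another is named: electronic energy, ωB97M-V/def2-TZVP//B3LYP-D3(BJ)/ma-def2-SVP (with p functions on hydrogen), a conductor-like polarizable continuum model of acetonitrile, with a barrier measured from the separated molecules; the geometries were optimised in that medium too. The calculation gives the step a barrier of 8.4 kcal/mol at ωB97M-V/def2-TZVP//B3LYP-D3(BJ)/ma-def2-SVP (with p functions on hydrogen) in a conductor-like polarizable continuum model of acetonitrile, in electronic energy, above the separated molecules. As for the barrier, the blind forecast of 10.0 kcal/mol for the barrier in electronic energy above the separated molecules at ωB97M-V/def2-TZVP//B3LYP-D3(BJ)/ma-def2-SVP (with p functions on hydrogen) in a conductor-like polarizable continuum model of acetonitrile was 1.6 kcal/mol too high, which counts as a hit.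

That is one honest answer to your question. The same saddle point carries others, so let us go through the kinds of energy in turn. With the zero-point vibrations included, the step has a barrier of 8.7 kcal/mol at ωB97M-V/def2-TZVP//B3LYP-D3(BJ)/ma-def2-SVP (with p functions on hydrogen) in a conductor-like polarizable continuum model of acetonitrile, in electronic energy with zero-point energy, above the separated molecules. Moving on to enthalpy, we find a barrier of 8.9 kcal/mol at ωB97M-V/def2-TZVP//B3LYP-D3(BJ)/ma-def2-SVP (with p functions on hydrogen) in a conductor-like polarizable continuum model of acetonitrile, in enthalpy, above the separated molecules. The free energy comes next, and the step has a barrier of 18.4 kcal/mol at ωB97M-V/def2-TZVP//B3LYP-D3(BJ)/ma-def2-SVP (with p functions on hydrogen) in a conductor-like polarizable continuum model of acetonitrile, in free energy (harmonic, 1 atm), above the separated molecules. Going from electronic energy to free energy (harmonic, 1 atm) at B3LYP-D3(BJ)/ma-def2-SVP (with p functions on hydrogen) in a conductor-like polarizable continuum model of acetonitrile raises the barrier, counted from the separated molecules, by 10.0 kcal/mol.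

The treatment of low modes after Grimme gives each vibration an entropy between that of a harmonic oscillator and that of a free rotor, closer to the rotor the softer the vibration, and it leaves zero-point energy and enthalpy harmonic. With that treatment the step has a barrier of 19.9 kcal/mol at ωB97M-V/def2-TZVP//B3LYP-D3(BJ)/ma-def2-SVP (with p functions on hydrogen) in a conductor-like polarizable continuum model of acetonitrile, in free energy (low modes after Grimme, 1 atm), above the separated molecules. Last comes the standard state, and the harmonic free energy gives a barrier of 16.5 kcal/mol at ωB97M-V/def2-TZVP//B3LYP-D3(BJ)/ma-def2-SVP (with p functions on hydrogen) in a conductor-like polarizable continuum model of acetonitrile, in free energy (harmonic, 1 M), above the separated molecules. The low-mode treatment then gives a barrier of 18.0 kcal/mol at ωB97M-V/def2-TZVP//B3LYP-D3(BJ)/ma-def2-SVP (with p functions on hydrogen) in a conductor-like polarizable continuum model of acetonitrile, in free energy (low modes after Grimme, 1 M), above the separated molecules.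

From where is the barrier counted? Counted from the complex of the two partners the barrier in electronic energy at B3LYP-D3(BJ)/ma-def2-SVP (with p functions on hydrogen) in a conductor-like polarizable continuum model of acetonitrile is 7.6 kcal/mol higher than counted from the separated molecules. One caution: in a basis of this size each partner borrows the other's basis functions once the two are close, which lowers the complex and the transition state by a few kcal/mol against the separated molecules (basis-set superposition). Now for the barriers themselves. Take the complex as the zero and the step has a barrier of 18.1 kcal/mol at ωB97M-V/def2-TZVP//B3LYP-D3(BJ)/ma-def2-SVP (with p functions on hydrogen) in a conductor-like polarizable continuum model of acetonitrile, in electronic energy, above the complex of the two partners. The same zero in free energy gives a barrier of 16.4 kcal/mol at ωB97M-V/def2-TZVP//B3LYP-D3(BJ)/ma-def2-SVP (with p functions on hydrogen) in a conductor-like polarizable continuum model of acetonitrile, in free energy (harmonic, 1 atm), above the complex of the two partners.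

Where does the step lead? The path ends with a reaction energy of -36.1 kcal/mol at B3LYP-D3(BJ)/ma-def2-SVP (with p functions on hydrogen) in a conductor-like polarizable continuum model of acetonitrile, in electronic energy, between the minima at the two ends of the path. The step has a reaction energy of -36.6 kcal/mol at ωB97M-V/def2-TZVP//B3LYP-D3(BJ)/ma-def2-SVP (with p functions on hydrogen) in a conductor-like polarizable continuum model of acetonitrile, in electronic energy, between the minima at the two ends of the path. The calculation also finds a reaction energy of -44.6 kcal/mol at ωB97M-V/def2-TZVP//B3LYP-D3(BJ)/ma-def2-SVP (with p functions on hydrogen) in a conductor-like polarizable continuum model of acetonitrile, in electronic energy, between the separate, relaxed molecules of the two sides. The blind forecast of -40.0 kcal/mol for the reaction energy in electronic energy between the separate, relaxed molecules of the two sides at ωB97M-V/def2-TZVP//B3LYP-D3(BJ)/ma-def2-SVP (with p functions on hydrogen) in a conductor-like polarizable continuum model of acetonitrile was 4.6 kcal/mol too high.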